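In `C[N-:7][N+:6]#[C:5]c1ccccc1.C[C:1]#[CH:2]>>C[n:7]1[n:6][c:5](-c2ccccc2)[cH:2][c:1]1C`, a phenyl ring stands on C5 and a methyl group on N7 of `C[N-:7][N+:6]#[C:5]c1ccccc1`, with the formal positive charge on N6 and the formal negative charge on N7. The partner `[CH:2]#[C:1]C` carries a methyl group on C1 and a hydrogen on C2. Two bonds form, C5-C2 and N7-C1. The product `C[c:1]1[cH:2][c:5](-c2ccccc2)[n:6][n:7]1C` has a ring of five atoms, N7, N6, C5, C2 and C1, with the phenyl ring on C5 and methyl groups on N7 and C1. The step drawn here, read from left to right, is a 1,3-dipolar cycloaddition of a nitrile imine to an alkyne.

The forecaster reasoned that the dipole would have a small frontier orbital gap toward a simple alkyne. It thought the alkyne partner unactivated but unhindered. The forecaster judged that the phenyl ring on C5 would stabilise the reactant slightly and raise the barrier a little. It thought the methyl group on N7 electronically mild. The forecaster reasoned that two pi bonds would give way to two sigma bonds. It expected an aromatic product with its conjugation to the phenyl ring retained. It expected the energy released in forming that ring to exceed the stabilisation lost by the dipole.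

The first question is how high the barrier stands. Here the level is ωB97M-V/def2-TZVP//B3LYP-D3(BJ)/def2-SVP in the gas phase, energies are told in electronic energy and a barrier is measured from the complex of the two partners, save where something else is named. The calculation gives a 13.5 kcal/mol barrier at ωB97M-V/def2-TZVP//B3LYP-D3(BJ)/def2-SVP in the gas phase, in electronic energy, above the complex of the two partners. The blind forecast of 13.0 kcal/mol for the barrier in electronic energy above the complex of the two partners at ωB97M-V/def2-TZVP//B3LYP-D3(BJ)/def2-SVP in the gas phase was 0.5 kcal/mol too low, which counts as a hit.

The same saddle point can be quoted in other kinds of energy. The first stop on that route is a 13.3 kcal/mol barrier at ωB97M-V/def2-TZVP//B3LYP-D3(BJ)/def2-SVP in the gas phase, in electronic energy with zero-point energy, above the complex of the two partners. The second stop is a 12.4 kcal/mol barrier at ωB97M-V/def2-TZVP//B3LYP-D3(BJ)/def2-SVP in the gas phase, in enthalpy, above the complex of the two partners. The third stop is a 15.5 kcal/mol barrier at ωB97M-V/def2-TZVP//B3LYP-D3(BJ)/def2-SVP in the gas phase, in free energy (harmonic, 1 atm), above the complex of the two partners. A change of standard state then gives a 15.5 kcal/mol barrier at ωB97M-V/def2-TZVP//B3LYP-D3(BJ)/def2-SVP in the gas phase, in free energy (harmonic, 1 M), above the complex of the two partners. The treatment of low modes after Grimme gives each vibration an entropy between that of a harmonic oscillator and that of a free rotor, the softer the vibration the closer to the rotor, while zero-point energy and enthalpy stay harmonic. The calculation then arrives at a 14.5 kcal/mol barrier at ωB97M-V/def2-TZVP//B3LYP-D3(BJ)/def2-SVP in the gas phase, in free energy (low modes after Grimme, 1 atm), above the complex of the two partners. The change of standard state leaves a 14.5 kcal/mol barrier at ωB97M-V/def2-TZVP//B3LYP-D3(BJ)/def2-SVP in the gas phase, in free energy (low modes after Grimme, 1 M), above the complex of the two partners.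

The choice of functional and basis set is the next thing to vary. Across the functionals, one set of structures, the saddle point and the minima on both sides as optimised at B3LYP-D3(BJ)/def2-SVP, gives a barrier in electronic energy above the complex of the two partners in the gas phase of 11.7 kcal/mol at B3LYP-D3(BJ)/def2-SVP, 11.1 kcal/mol at PBE0-D3(BJ)/def2-SVP, 11.5 kcal/mol at PBE0-D3(BJ)/def2-TZVP, 15.0 kcal/mol at ωB97X-D/def2-TZVP and 13.5 kcal/mol at ωB97M-V/def2-TZVP. One change at a time, in electronic energy in the gas phase, the change from B3LYP-D3(BJ)/def2-SVP to PBE0-D3(BJ)/def2-SVP//B3LYP-D3(BJ)/def2-SVP moves the barrier, counted from the complex of the two partners, by 0.6 kcal/mol: the two values count as about the same. Next, in electronic energy in the gas phase, the change from B3LYP-D3(BJ)/def2-SVP to PBE0-D3(BJ)/def2-TZVP//B3LYP-D3(BJ)/def2-SVP moves the barrier, counted from the complex of the two partners, by 0.2 kcal/mol: the two values count as about the same. Finally, in electronic energy in the gas phase, the change from B3LYP-D3(BJ)/def2-SVP to ωB97X-D/def2-TZVP//B3LYP-D3(BJ)/def2-SVP raises the barrier, counted from the complex of the two partners, by 3.3 kcal/mol.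

Solvent enters last. For the polar medium, at B3LYP-D3(BJ)/def2-SVP, in electronic energy, a conductor-like polarizable continuum model of acetonitrile in place of the gas phase moves the barrier, counted from the complex of the two partners, by 0.2 kcal/mol: the two values count as about the same. The second model of that medium adds this: at B3LYP-D3(BJ)/def2-SVP, in electronic energy, the SMD (solvation model based on density) continuum model of acetonitrile in place of the gas phase moves the barrier, counted from the complex of the two partners, by 0.5 kcal/mol: the two values count as about the same. For the other medium, at B3LYP-D3(BJ)/def2-SVP, in electronic energy, a conductor-like polarizable continuum model of toluene in place of the gas phase moves the barrier, counted from the complex of the two partners, by 0.1 kcal/mol: the two values count as about the same. Its second model completes the series: at B3LYP-D3(BJ)/def2-SVP, in electronic energy, the SMD (solvation model based on density) continuum model of toluene in place of the gas phase moves the barrier, counted from the complex of the two partners, by 0.0 kcal/mol: the two values count as about the same.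

What remains is where the step leads. The step ends with a reaction energy of -104.9 kcal/mol at B3LYP-D3(BJ)/def2-SVP in the gas phase, in electronic energy, between the minima at the two ends of the path. The calculation reaches a reaction energy of -108.9 kcal/mol at ωB97M-V/def2-TZVP//B3LYP-D3(BJ)/def2-SVP in the gas phase, in electronic energy, between the minima at the two ends of the path. The blind forecast of -72.0 kcal/mol for the reaction energy in electronic energy between the minima at the two ends of the path at ωB97M-V/def2-TZVP//B3LYP-D3(BJ)/def2-SVP in the gas phase was 36.9 kcal/mol too high.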